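Let us put the step on the board: `O=[c:3]1[o:6][c:1](-c2cccc(Cl)c2)[n:4][s:2]1>>O=[C:3]=[O:6].Clc1cccc([C:1]#[N+:4][S-:2])c1`. The forecaster pictured this five-membered ring falling apart into two closed-shell fragments, carbon dioxide and a nitrile sulfide dipole.

The step drawn here, read from left to right, is a loss of carbon dioxide from a 1,3,4-oxathiazol-2-one to a nitrile sulfide.

Before we go on, let us walk round the ring as it is drawn. C3 carries the exocyclic oxygen and is bonded to O6 on one side and to S2 on the other. O6 is bonded to C1, C1 to N4, and N4 to S2. That closes the five-membered ring. C1 also carries the aryl group, a phenyl ring with a chlorine in the meta position. On the right of the arrow, C3, O6 and the exocyclic oxygen stand as carbon dioxide. C1, N4 and S2 stand in a chain, with the aryl group still on C1, a formal positive charge on N4 and a formal negative charge on S2. Two bonds break, C1-O6 and S2-C3. C3-O6 rises to a double bond, and C1-N4 is drawn as a triple bond in the product.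

What should the climb look like to somebody holding only these drawings? The forecaster reasoned that two bonds of a delocalized ring would have to stretch a long way before the multiple bonds of the products could build up. It reasoned that the height of the barrier would come from this stretching. The forecaster judged the nitrile sulfide to be a high-energy dipole with weak stabilisation. It concluded that the step would be not strongly downhill, and that the transition state should sit in the middle of the path.

The two breaking bonds were expected to differ. The forecaster argued that S2-C3 would be the long, weak bond of the reactant, and that its cleavage would leave sulfur with the anionic character of the dipole. It expected that bond to be the one stretched further at the transition state. The forecaster thought C1-O6 would be shorter and stronger, and that it would trail S2-C3 while still clearly breaking. In the forecaster's view carbon dioxide would need that bond gone in order to linearize.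

Now we open the calculation and take the questions in turn, beginning with the bonds where they start. The optimised ring has C1-O6 at 1.37 Å at the reactant end of the path and S2-C3 at 1.79 Å.

Next we move along the path to the saddle point. There the calculation finds a single imaginary frequency of 418i cm-1, and the path has a single stage. Two bonds stretch in that motion: C1-O6 makes up 58% of the stretching of the two breaking bonds in the imaginary mode, and S2-C3 makes up 42% of the stretching of the two breaking bonds in the imaginary mode.

We look at the oxygen end of the ring, where the optimised structure has C1-O6 at 2.04 Å at the transition state. The forecast of 1.92 Å for C1-O6 came out 0.12 Å too short, which counts as a hit. Now the sulfur end, with S2-C3 at 2.22 Å. The forecast of 2.42 Å for S2-C3 came out 0.20 Å too long.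

How high is the climb, and where does the path finish? From here on, energies are given in electronic energy at ωB97M-V/def2-TZVP//B3LYP-D3(BJ)/def2-SVP in the gas phase, unless something else is named, and a barrier is counted from the minimum at the reactant end of the path. For the whole step we have a reaction energy in electronic energy between the minima at the two ends of the path at ωB97M-V/def2-TZVP//B3LYP-D3(BJ)/def2-SVP in the gas phase that comes to 17.9 kcal/mol. The climb comes out as a 42.5 kcal/mol barrier in electronic energy above the minimum at the reactant end of the path at ωB97M-V/def2-TZVP//B3LYP-D3(BJ)/def2-SVP in the gas phase. The blind forecast of 33.0 kcal/mol for the barrier in electronic energy above the minimum at the reactant end of the path at ωB97M-V/def2-TZVP//B3LYP-D3(BJ)/def2-SVP in the gas phase came out 9.5 kcal/mol too low.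

Now for the state of the bonds: the charges are IAO charges and the bond orders are of Wiberg's kind, in the IAO basis, at B3LYP-D3(BJ)/def2-SVP. The saddle point holds C1-O6 with a bond order of 0.27 at the transition state and S2-C3 with a bond order of 0.51. Within what will become the two fragments we find C1-N4 with a bond order of 2.22 and C3-O6 with a bond order of 1.55. How far along are the two bonds that break? C1-O6 has covered 74% of the way to its product bond order, and S2-C3 has covered 51% of the way to its product bond order. At the transition state, S2-C3 is less advanced than C1-O6. The forecast that S2-C3 would be stretched further, with C1-O6 trailing, does not hold. On average the two breaking bonds stand at 62% of their change in bond order at the transition state. The blind forecast that the transition state would be central does not hold: this is a late transition state.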